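The ring in which the bonds change holds five atoms at the saddle point of this cycloaddition: `N#CC[N:4]=[N+:8]=[N-:6].CC(=O)O[CH:2]=[C:3](C)C>>CC(=O)O[C@@H:2]1[N:4](CC#N)[N:8]=[N:6][C:3]1(C)C`. Which atoms are they? N4, N8 and N6 are the nitrogen chain of the azide. C2 and C3 are the two carbons of the alkene double bond.

What does each of these atoms carry as drawn? N4 carries the cyanomethyl group. N8 stands in the middle of the chain and bears the formal plus charge. N6 is the terminal nitrogen and bears the formal minus charge. C2 carries one hydrogen and the acetoxy group, bonded through its oxygen. C3 carries two methyl groups.

Which atom meets which? The product settles this as drawn: N4 is bonded to C2, and N6 is bonded to C3. The nitrogen with the cyanomethyl group is thus bonded to the carbon with the acetoxy group, and the terminal nitrogen is bonded to the carbon with the two methyl groups.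

What becomes of the multiple bonds between the reacting atoms? C2-C3 drops to a single bond. N4-N8 drops to a single bond as well. N8-N6 is drawn as a double bond on both sides of the arrow, so the new ring holds its one double bond between N8 and N6.

What does the product look like as a whole? It holds a five-membered ring of three nitrogens and two carbons, a triazoline, and it bears no formal charge on any atom. C2 has four different groups on it: the hydrogen, the acetoxy oxygen, N4 and C3. C3 has no hydrogen, and its two methyl groups stay on it. The cyano group and the carbonyl group of the acetoxy unit stand outside the ring and are drawn alike on both sides of the arrow.

Energies are electronic, at B3LYP-D3(BJ)/def2-SVP; the barrier is counted from the complex of the two partners; each number in a solvent rests on single points at the gas-phase geometries and is set against the gas phase; 0.5 kcal/mol or less counts as about the same. The calculation gives the step a barrier of 19.1 kcal/mol in the gas phase.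

In acetonitrile the conductor-like model raises the barrier by 0.1 kcal/mol and SMD lowers it by 0.7 kcal/mol: the first counts as about the same as in the gas phase. In toluene the conductor-like model raises the barrier by 0.1 kcal/mol and SMD lowers it by 0.9 kcal/mol: the first counts as about the same as in the gas phase. Acetonitrile and toluene leave the barrier about where the other does, 0.0 kcal/mol apart, both in the conductor-like model.

The charges are IAO charges. The labelled atoms are the azide nitrogens N4, N8 and N6 and the alkene carbons C2 and C3: N4-C2 forms, N6-C3 forms, N4-N8 drops to a single bond and C2-C3 drops to a single bond. The labelled atoms bear 0.12 e less charge, whatever its sign, at the transition state than at the reactant end of the path. Of every 100 steps computed alike whose labelled atoms bear over 0.10 e less charge, signs aside, at the transition state, acetonitrile in the conductor-like model lowers the barrier in 31, leaves it about the same in 37 and raises it in 32: this step is one of the 37 with about the same barrier; in SMD acetonitrile lowers this step's barrier.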